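`[Au+:5]<-1(<-[CH:7]#[C:2]1C[NH:6][C:3](COC[C@@H]1N(CCC1)C(OCc1ccccc1)=[O:8])=[O:1])<-[P:4](c1ccccc1-c1ccccc1)(C(C)(C)C)C(C)(C)C`

The organic partner is a propargyl amide, an oxazolinium vinyl gold once the step is done, and it sits on gold through its terminal alkyne C7-C2: `[Au+:5]<-1(<-[CH:7]#[C:2]1C[NH:6][C:3](COC[C@@H]1N(CCC1)C(OCc1ccccc1)=[O:8])=[O:1])<-[P:4](c1ccccc1-c1ccccc1)(C(C)(C)C)C(C)(C)C>>[Au:5](<-[P:4](C(C)(C)C)(C(C)(C)C)c1c(-c2ccccc2)cccc1)/[CH:7]=[C:2]1/[O:1][C:3](=[NH+:6]C1)COC[C@H]1CCCN1C(=[O:8])OCc1ccccc1`

The step is the attack of an amide oxygen on an alkyne bound to gold. At the start Au5 carries a biphenylyl di-tert-butylphosphine. The origin of energies and coordinates is OrbMol v2, which is a neural network potential. An arrow shows a ligand atom that lends electrons to the metal, and neighbouring carbons with arrows are held side-on as one unit. The alkyne carbon C2 carries a methylene on the amide nitrogen, and that nitrogen holds H6. The amide carbonyl is C3 with O1, and from C3 a chain through an ether oxygen reaches a pyrrolidine ring, whose nitrogen bears a benzyl carbamate with its carbonyl oxygen O8. In the final form, C7 is the vinyl carbon on Au5, while C2 belongs to a new ring with O1, C3, the amide nitrogen and the methylene. In the drawing C2-O1 forms while Au5-C2 breaks.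

The forecaster was given the drawing, the kind of step, the method and a note on the starting form, and no number. The forecaster reasoned that the strongly donating phosphine held gold as a linear cation and left the alkyne open to attack. With a terminal alkyne, the metal was thought to slip readily toward the unhindered end, C7, leaving C2 as the electrophilic carbon, and this slippage was taken for the main motion. The forecaster judged O1 a good nucleophile within easy reach of C2, needing only a rotation to approach. The forecaster placed the cost in bending the alkyne, in losing some bonding between gold and alkyne, and in giving up part of the contacts between the amide hydrogen and nearby oxygens, and looked for a modest barrier. The product, with a strong bond from gold to the vinyl carbon beside a cation shared across oxygen and nitrogen, seemed downhill but not hugely, as no proton was lost and the new ring carried some strain. From an exothermic step with a low barrier, the forecaster expected an early saddle point, with the forming bond still long and the gold contact at C2 already stretched by slippage.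

OrbMol v2 aims to copy ωB97M-V/def2-TZVPD; a small network taught at this level on like steps corrected its electronic energies. The whole is a singly charged cation, taken without a counterion. The scale is gas-phase electronic energy, from the first minimum, except where stated. The computation yields a 5.7 kcal/mol barrier in electronic energy. One initial conformer stands behind the barrier. For the barrier in electronic energy the guess stood at 10.0 kcal/mol, 4.3 kcal/mol too high. The same step carries an activation barrier of 6.3 kcal/mol in free energy (298 K, one atmosphere, Grimme's treatment of low modes). The thermal terms come from the potential without the correction. Counted from the start, the final form is 9.7 kcal/mol lower in electronic energy. On the end minus the start in electronic energy the forecaster named -14.0 kcal/mol, which is 4.3 kcal/mol too low. The free energy of the step at 298 K comes to -8.1 kcal/mol. The final form faces a return barrier of 15.4 kcal/mol in electronic energy.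

The geometry comes next, read at the named atoms of the drawing. In the starting form Au5-C2 is 2.29 Å, at the top of the barrier 2.63 Å, in the final form 2.99 Å. The guess for Au5-C2 at the saddle, 2.62 Å, lay 0.01 Å too short. C2-O1 runs from 2.15 Å at the top of the barrier to 1.47 Å in the final form. The guess for C2-O1 at the saddle point, 2.10 Å, was 0.05 Å too short. At the top of the barrier Au5-C7 is 2.12 Å; it is 2.25 Å in the starting form and 2.06 Å in the final form. At the top of the barrier C7-C2 reads 1.24 Å; it is 1.22 Å in the starting form and 1.31 Å in the final form. In the starting form O1-C3 is 1.22 Å, at the top of the barrier 1.23 Å, in the final form 1.29 Å. The angle P4-Au5-C7 is 176° both at the top of the barrier and in the final form. The distance H6···O8 is 1.9 Å in the starting form, 1.9 Å at the top of the barrier and 1.8 Å in the final form.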